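`F[C:7]([CH:2]=[CH2:3])=[CH2:6].O=C1C=CC(=O)[CH:4]=[C:1]1Br>>O=C1C=CC(=O)[C@H:4]2[CH2:6][C:7](F)=[CH:2][CH2:3][C@@:1]12Br`

`C[C:7]([CH:2]=[CH2:3])=[CH2:6].O=C1C=CC(=O)[CH:4]=[C:1]1Br>>C[C:7]1=[CH:2][CH2:3][C@:1]2(Br)C(=O)C=CC(=O)[C@@H:4]2[CH2:6]1`

As drawn, from left to right, either reaction is a Diels-Alder reaction.

In the fluoro member and the methyl member alike, the dienophile is a bromobenzoquinone: a six-membered ring with two ketone carbonyls, in which the double bond C1-C4 joins C1, which bears the bromine, to C4, which bears a hydrogen. The partner in both is a butadiene with the chain C6, C7, C2, C3, whose ends C6 and C3 are methylene carbons. Two bonds form in both reactions: C3-C1 and C6-C4. C1-C4, C3-C2 and C7-C6 each drop to a single bond, and C2-C7 rises to a double bond. One group is changed, and it sits on C7: a fluorine atom in the fluoro member, a methyl group in the methyl member. C7 is an inner carbon of the diene; it takes on no new neighbour and is bonded directly to C6, an atom of the new bond C6-C4. Each product is a fused bicycle: a new six-membered ring through C1, C3, C2, C7, C6 and C4 shares C1-C4 with the former quinone ring, which keeps both carbonyls and its other double bond. The bromine remains on C1, and the changed group remains on C7.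

The energies in both media rest on the geometries optimised in the gas phase; two barriers that lie 1.0 kcal/mol or less apart count as too close to call; the zero of both barriers is the separated molecules; the numbers compared are electronic energies at B3LYP-D3(BJ)/def2-SVP. The members are compared by their exo transition states, and the endo ones are left out. In the gas phase one finds a barrier of 12.3 kcal/mol for the fluoro member and of 9.9 kcal/mol for the methyl member, a gap of 2.4 kcal/mol with the methyl member as the lower. In a conductor-like polarizable continuum model of toluene the calculation gives 11.6 kcal/mol for the fluoro member and 9.2 kcal/mol for the methyl member: the methyl member has the lower barrier, by 2.4 kcal/mol. The change from the gas phase to the conductor-like model of toluene moves the fluoro member's barrier by -0.7 kcal/mol and the methyl member's by -0.7 kcal/mol: taken as the methyl member's barrier less the fluoro member's, the gap is -2.4 kcal/mol before the change and after, the same to the tenth. Across 3,493 counted pairs of 3,736 reactions in this class, a gap moves by 0.2 kcal/mol in the median where a barrier moves by 0.4 kcal/mol (sizes alone), and by 0.5 kcal/mol or less in eight pairs of ten; of the 2,041 pairs whose gap is called in the gas phase, the order in the conductor-like model of toluene is the same in 1,891, the reverse in none and too close to call in 150; this pair is one of those counted. Should a further pair of this class come up, the gap in the conductor-like model of toluene is estimated as the gap in the gas phase, plus or minus 0.5 kcal/mol in eight cases of ten; a single barrier is another matter: its median move, 0.4 kcal/mol, is at least twice the gap's, 0.2 kcal/mol; the 0.5 kcal/mol comes from the spread of the gaps' moves and says nothing of the error of the continuum model. This pair's own move of the gap, 0.0 kcal/mol, lies within the 0.5 kcal/mol that covers eight cases of ten; the pair's order holds: the methyl member has the lower barrier in the gas phase and in the conductor-like model of toluene.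

How often such an estimate holds was counted on some computed cases of the class; for further cases it may hold less often.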